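What has to be known before any energy is quoted? Start with the drawing: `O=[C:9]=[C:3](Cl)Cl.C[C:5]#[C:4]CC#N>>C[C:5]1=[C:4](CC#N)[C:3](Cl)(Cl)[C:9]1=O`. C9 carries the oxygen and is doubly bonded to C3, and C3 bears two chlorine atoms. In the other molecule, C5 bears a methyl group and C4 bears a methylene group, and that methylene carries the cyano group. The labels say which atoms pair up: C3-C4 forms and C9-C5 forms, while C3-C9 drops to a single bond. C5-C4, a triple bond on the left, is drawn as a double bond on the right. The product holds a four-membered ring of C3, C4, C5 and C9, with the oxygen still on C9. As drawn, from left to right, this step is a [2+2] cycloaddition of a ketene with an alkyne to a cyclobutenone.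

The saddle point and the minima on both sides were optimised at B3LYP-D3(BJ)/def2-SVP, and every other level here is a single point on those geometries. Three things stay open. How high is the barrier? How large is the reaction energy? How far do these two numbers differ from level to level? Here the level is B3LYP-D3(BJ)/def2-SVP in the gas phase, energies are told in electronic energy and a barrier is measured from the separated molecules, save where something else is named. For the barrier, the geometry's own level brings a 10.8 kcal/mol barrier in electronic energy above the separated molecules at B3LYP-D3(BJ)/def2-SVP in the gas phase. The whole step has a reaction energy that comes to -61.1 kcal/mol in electronic energy between the separate, relaxed molecules of the two sides at B3LYP-D3(BJ)/def2-SVP in the gas phase.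

Is that barrier specific to this level? Take B3LYP/6-31G(d) to test it. On those geometries the calculation returns a 16.8 kcal/mol barrier in electronic energy above the separated molecules at B3LYP/6-31G(d)//B3LYP-D3(BJ)/def2-SVP in the gas phase. With B3LYP-D3(BJ)/def2-SVP as the reference, B3LYP/6-31G(d)//B3LYP-D3(BJ)/def2-SVP gives a barrier, counted from the separated molecules, that is 6.0 kcal/mol higher, in electronic energy in the gas phase. What about the reaction energy there? The step now has a reaction energy that comes to -55.2 kcal/mol in electronic energy between the separate, relaxed molecules of the two sides at B3LYP/6-31G(d)//B3LYP-D3(BJ)/def2-SVP in the gas phase.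

The next level to question is ωB97X-D/def2-SVP, whose basis set carries the same name as that of the geometry's own level. Here the saddle point stands at a 15.5 kcal/mol barrier in electronic energy above the separated molecules at ωB97X-D/def2-SVP//B3LYP-D3(BJ)/def2-SVP in the gas phase. With B3LYP-D3(BJ)/def2-SVP as the reference, ωB97X-D/def2-SVP//B3LYP-D3(BJ)/def2-SVP gives a barrier, counted from the separated molecules, that is 4.7 kcal/mol higher, in electronic energy in the gas phase. For the two ends of the step, the same geometries bring a reaction energy that comes to -65.5 kcal/mol in electronic energy between the separate, relaxed molecules of the two sides at ωB97X-D/def2-SVP//B3LYP-D3(BJ)/def2-SVP in the gas phase.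

One level remains, M06-2X/6-311+G(d,p), and the same questions apply. On the same geometries the step shows a 16.4 kcal/mol barrier in electronic energy above the separated molecules at M06-2X/6-311+G(d,p)//B3LYP-D3(BJ)/def2-SVP in the gas phase. With B3LYP-D3(BJ)/def2-SVP as the reference, M06-2X/6-311+G(d,p)//B3LYP-D3(BJ)/def2-SVP gives a barrier, counted from the separated molecules, that is 5.6 kcal/mol higher, in electronic energy in the gas phase. And the two ends of the step? Here the calculation has a reaction energy that comes to -58.5 kcal/mol in electronic energy between the separate, relaxed molecules of the two sides at M06-2X/6-311+G(d,p)//B3LYP-D3(BJ)/def2-SVP in the gas phase.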